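Look at today's step with me: `Clc1cc(C(/[CH:5]=[CH:7]/c2c(nn(c2)-c2ccc(F)cc2)-c2c(nc(C)s2)C)=O)c(cc1)O.[CH:2]1=[CH:8]C[CH:1]=[CH:6]1>>c1c(ccc(F)c1)-n1cc(c(n1)-c1sc(nc1C)C)[C@H:7]1[C@@H:8]2[CH:2]=[CH:6][C@@H:1](C2)[C@@H:5]1C(=O)c1cc(ccc1O)Cl`.

On seeing these structures, the forecaster thought of the ketone as the main activating group. The forecaster was shown the drawings, the bonds that change, the method and the questions, but no number. In kind, the step is a Diels-Alder reaction.

What can you read off the drawing yourself? In the substrate C7 carries the pyrazole ring and C5 carries the ketone. In the cyclopentadiene C8 and C1 are the ends of the diene, with C2 and C6 between them. In the product C7-C8 and C5-C1 are new bonds, C7-C5, C8-C2 and C6-C1 are single bonds, and C2-C6 is a double bond.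

So how high should the barrier be? The forecaster reasoned that the ortho hydroxyl group would make the ketone a stronger acceptor and would lower the acceptor orbital of the enone. The forecaster concluded that this would give a lower barrier than a plain aryl vinyl ketone. What pulls the other way? The forecaster argued that the pyrazole ring would donate into the enone and that the disubstituted double bond would partly lose its conjugation at the saddle point. The forecaster assumed that dispersion contact between the diene and the large aromatic groups would offset part of this cost. The forecaster guessed a figure for the barrier from this balance.

And the two new bonds? The forecaster reasoned that the largest acceptor coefficient would lie on C7, so it expected an asynchronous transition state with C7-C8 the shorter bond. The forecaster pictured negative charge building toward the carbonyl group, with C5-C1 the longer of the two. The forecaster judged that the pyrazole ring at C7 would blunt this difference. The forecaster guessed a distance for each bond.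

Now to the calculation. For the energies, counting starts at the separated molecules, in gas-phase electronic energy. Both energies and geometries were taken from OrbMol v2 (a neural network potential). The potential was fitted to ωB97M-V/def2-TZVPD. A small network trained on related steps at the potential's target DFT level corrected both geometries and energies.

How high is the climb then? The computed answer is a 10.9 kcal/mol barrier. The blind guess of 13.0 kcal/mol for the barrier was 2.1 kcal/mol too high. And the whole step? Its energy comes out as a -27.9 kcal/mol reaction energy between the isolated, relaxed molecules of both sides. A single initial conformer stands behind the barrier.

Now the bonds. GFN2-xTB yielded charges and Wiberg bond orders. How far have they changed at the transition state? The new bonds show a C7-C8 bond order of 0.40 at the transition state and a C5-C1 bond order of 0.23. In the alkene you find a C7-C5 bond order of 1.39. In the diene you find a C8-C2 bond order of 1.42, a C2-C6 bond order of 1.39 and a C6-C1 bond order of 1.51. Between the two molecules, the substrate has taken up electron density at the saddle point, and the cyclopentadiene has given up electron density at the transition state.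

What about the distances? For scale, take the product side, with a C7-C8 separation of 1.57 Å in the path's last minimum and C5-C1 measuring 1.57 Å at the product end. Turn to the saddle point, where you read C7-C8 measuring 2.06 Å in the transition structure. The forecast of 2.12 Å for C7-C8 turned out 0.06 Å too long. The other new bond shows C5-C1 of length 2.38 Å in the transition state. The forecast of 2.45 Å for C5-C1 turned out 0.07 Å too long. The carbonyl group on the alkene lies under the diene (endo), and the other approach is not told here.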